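What could the forecaster see? I list it. The structures, the bonds that change, the method and the medium. What not? Any number from the calculation.

I read the structures myself. The reactant is `[H]/N=[C:7]([O:9][CH:5]=O)/[CH:3]=N/[H]`. C7 carries an imine nitrogen, the oxygen O9 and the carbon C3. O9 carries the formyl carbon C5. C3 is itself an imine carbon. The products are `N=[C:7]=[O:9]` and `[H]/N=[CH:3]/[CH:5]=O`. I set the two sides next to each other. C5-C3 forms. C7-C3 breaks. C5-O9 breaks. The four reacting atoms C5, O9, C7 and C3 make a ring of four at the saddle point. One molecule on the left, two on the right.

Now the forecast. The forecaster pictured a single four-centre shift of the formyl carbon with fragmentation. It reasoned that such a ring would give poor orbital alignment. The forecaster mistook the formyl group, whose carbon is in fact electrophilic, for a weakly nucleophilic migrating unit, and it thought C3 only weakly electrophilic. Nothing, in the forecaster's view, would ease the geometric demands of the ring. The barrier should therefore be that of a thermal four-centre shift, the forecaster concluded. For the geometry, the forecaster expected the new carbon-carbon contact to be long, since it pictured the formyl carbon reaching C3 at an awkward angle. The breaking carbon-carbon bond was expected to be stretched beyond a single bond but not severed. The forecaster assumed that both changes would stand near their middle, and it assumed that the carbon-oxygen cleavage would keep up with them. So it expected a central transition state.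

Next, the calculation. I take geometry before energy. The saddle point shows C5-C3 at 1.91 Å and C7-C3 at 1.83 Å and C5-O9 at 1.89 Å at the transition state. On the two carbon-carbon distances: C5-C3 at the transition state, 1.91 Å, is longer than C7-C3, 1.83 Å.

How far has each bond changed? I fix the terms: by bond order is meant the Wiberg bond order in the IAO basis, by charge the IAO charge, at B3LYP-D3(BJ)/def2-SVP on the data set's geometries. The calculation gives C5-C3 with a bond order of 0.43 at the transition state, C7-C3 with a bond order of 0.50 and C5-O9 with a bond order of 0.34. The fourth ring bond appears as C7-O9 with a bond order of 1.40. In shares of the change: C5-C3 stands at 43% of its change in bond order, and C7-C3 stands at 49% of its change in bond order. For the carbon-oxygen bond: C5-O9 stands at 68% of its change in bond order. I note the comparisons that can be made: at the transition state, C5-C3 is less advanced than C5-O9, and at the transition state, C7-C3 is less advanced than C5-O9. On the average: the three forming and breaking bonds have made 53% of their change in bond order on average at the transition state. The calculation also gives a synchronicity of 0.86 at the transition state.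

Now the energies. I need the convention: barriers are counted from the reactant as the data set optimised it on its own; unless something else is named they are given in electronic energy, in the gas phase, at B3LYP-D3/TZVP. The energies are the RGD1 data set's own, at B3LYP-D3/TZVP; the set assigned the saddle point to this reaction with a trained classifier and reports no path followed from it at a DFT level; bond orders and charges are ours, at B3LYP-D3(BJ)/def2-SVP on the data set's geometries. The calculation gives a barrier of 72.1 kcal/mol in electronic energy at B3LYP-D3/TZVP in the gas phase (above the reactant as the data set optimised it on its own). For the two sides it gives a reaction energy in electronic energy at B3LYP-D3/TZVP in the gas phase (between the molecules of the two sides, each as the data set optimised it on its own) that comes to 3.6 kcal/mol. For the way back it gives a reverse barrier of 68.5 kcal/mol in electronic energy at B3LYP-D3/TZVP in the gas phase (above the separate products, each as the data set optimised it on its own).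

I go item by item. On the forming bond: the blind forecast of 2.10 Å for C5-C3 at the transition state was 0.19 Å too long. On the breaking carbon-carbon bond: the forecast of 1.90 Å for C7-C3 was 0.07 Å too long, which counts as a hit. On the place of the saddle point: the blind forecast that the transition state would be central holds: the transition state is central. On the height: the blind forecast of 45.0 kcal/mol for the barrier in electronic energy at B3LYP-D3/TZVP in the gas phase (above the reactant as the data set optimised it on its own) was 27.1 kcal/mol too low.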